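Let us begin with what the forecaster can see: the two structures, the bonds that change, the level, the medium and what is being asked. What it cannot see is any number from the calculation. So we start where it starts, with the step as drawn on the board: `CC/[C:2](C)=[S+:9]/[O-:3].FC(F)(F)[C:8]#[C:7]C(F)(F)F>>CC[C@@:2]1(C)[S:9][O:3][C:7](C(F)(F)F)=[C:8]1C(F)(F)F`.

As drawn, from left to right, this step is a 1,3-dipolar cycloaddition of a sulfine (a thiocarbonyl oxide) to an alkyne.

Partner A is `CC/[C:2](C)=[S+:9]/[O-:3]`, which bears C2, O3 and S9, and partner B is `FC(F)(F)[C:8]#[C:7]C(F)(F)F`, which bears C7 and C8. In partner A, S9 is bonded to C2 and to O3, and C2 bears a methyl and an ethyl group. S9 carries the formal positive charge and O3 the formal negative charge. In partner B, C7 and C8 are the two carbons of the triple bond, and each bears a trifluoromethyl group. In the drawn product, C2 is bonded to C8 and O3 to C7, so a five-membered ring closes through C2, S9, O3, C7 and C8. Two new bonds form, C2-C8 and O3-C7. C2-S9 drops to a single bond, and C8-C7 drops to a double bond.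

Now let us walk through the forecast slowly. The forecaster reasoned that the two new bonds would form in a single transition state. The forecaster reasoned that C2 would be a hard target for C8 with its ethyl and methyl groups and that C2-C8 would stay long at the transition state. The forecaster reasoned that the small, negatively charged oxygen would attract C7 more strongly and that O3-C7 would stand considerably shorter. The forecaster thought that the activated alkyne and the electron-rich ends of the dipole would keep the barrier down. It reasoned that loss of rotational freedom and pyramidalization at C2 would still add to it. The forecaster argued that a strongly exergonic step should place the transition state on the early side of the midpoint. It reasoned that the advanced oxygen-carbon bond would keep that point from being truly early, and it concluded that the transition state would be central.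

We leave the sketch there and turn to the calculation. In the calculation, the path has a single stage, and the saddle point has a single imaginary frequency of 341i cm-1.

Let us take the two forming bonds one at a time, with the carbon-carbon bond on the left of the board. The optimised saddle point has a C2-C8 distance of 2.45 Å at the transition state. The forecast of 2.45 Å for C2-C8 was exactly right, which counts as a hit.

Moving across the ring to the oxygen end, the same structure has an O3-C7 distance of 1.96 Å. The forecast of 2.05 Å for O3-C7 was 0.09 Å too long, which counts as a hit.

To have a yardstick on the board, we write down a C2-C8 distance of 1.53 Å at the product end of the path and an O3-C7 distance of 1.34 Å.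

A distance is one measure, and bonding is another, so how far has the bonding come? Here the charges are IAO charges and the bond orders are of Wiberg's kind, in the IAO basis, at B3LYP-D3(BJ)/def2-SVP. The saddle point carries a C2-C8 bond order of 0.24 at the transition state and an O3-C7 bond order of 0.37. The other three bonds of the forming ring carry a C2-S9 bond order of 1.37, a C8-C7 bond order of 2.39 and an S9-O3 bond order of 1.11. C2-C8 stands at 24% of its change in bond order, and O3-C7 stands at 33% of its change in bond order. The two forming bonds have made 28% of their change in bond order on average, with a synchronicity of 0.84 at the transition state. On where the saddle point stands along the path, the blind forecast that the transition state would be central does not hold: the saddle point is early.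

Next we ask which way the charge moves between the partners. Partner A has given up 0.17 e of charge at the transition state, and partner B has taken up 0.17 e of charge at the transition state. At the carbon end of partner A, C2 carries a charge of -0.18 e on C2 at the reactant end of the path and a charge of -0.07 e on C2 at the transition state. Its new neighbour C8 carries a charge of -0.07 e on C8 at the reactant end of the path and a charge of -0.18 e on C8 at the transition state.

The frontier orbitals go on the board beside those charges. Partner A has the HOMO of partner A at -6.3 eV at B3LYP-D3(BJ)/def2-SVP, and partner B has the LUMO of partner B at -1.3 eV at B3LYP-D3(BJ)/def2-SVP. The gap from the HOMO of partner B to the LUMO of partner A at B3LYP-D3(BJ)/def2-SVP, 7.9 eV, is larger than the gap from the HOMO of partner A to the LUMO of partner B at B3LYP-D3(BJ)/def2-SVP, 5.0 eV.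

That leaves the energies, the last column on our board. Unless something else is named, an energy here is a free energy (low modes after Grimme, 1 atm) at ωB97M-V/def2-TZVP on geometries from B3LYP-D3(BJ)/def2-SVP in the gas phase, and a barrier is counted from the complex of the two partners. For the step as a whole, we write down a reaction energy of -44.7 kcal/mol in free energy (low modes after Grimme, 1 atm) between the minima at the two ends of the path at ωB97M-V/def2-TZVP//B3LYP-D3(BJ)/def2-SVP in the gas phase. For the height of the pass itself, the calculation gives a barrier in free energy (low modes after Grimme, 1 atm) above the complex of the two partners at ωB97M-V/def2-TZVP//B3LYP-D3(BJ)/def2-SVP in the gas phase that comes to 21.8 kcal/mol. The blind forecast of 19.0 kcal/mol for the barrier in free energy (low modes after Grimme, 1 atm) above the complex of the two partners at ωB97M-V/def2-TZVP//B3LYP-D3(BJ)/def2-SVP in the gas phase was 2.8 kcal/mol too low.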